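Start with the drawing. One molecule is `C/[N+:8]([O-:5])=[CH:1]/c1ccccc1Cl`. N8 carries a methyl group and the oxygen O5, and it is joined by a double bond to C1, which bears one hydrogen and a phenyl ring with a chlorine ortho to the point of attachment. N8 has a formal positive charge and O5 a formal negative one. The other molecule is `CS[C:4]#[C:6]C`, where a triple bond joins C4, bearing the methylthio group, to C6, bearing a methyl group.

What has to be known next? The two ends of the reacting unit are C1 and O5, and each needs a partner among the two alkyne carbons. Two pairings exist, and the drawing alone settles neither. In `C/[N+:8]([O-:5])=[CH:1]/c1ccccc1Cl.CS[C:4]#[C:6]C>>CS[C:4]1=[C:6](C)[C@@H:1](c2ccccc2Cl)[N:8](C)[O:5]1`, the methylthio-bearing carbon ends up at oxygen: C1-C6 forms and O5-C4 forms. In `C/[N+:8]([O-:5])=[CH:1]/c1ccccc1Cl.CS[C:4]#[C:6]C>>CS[C:4]1=[C:6](C)[O:5][N:8](C)[C@@H:1]1c1ccccc1Cl`, the methylthio-bearing carbon ends up at carbon: C1-C4 forms and O5-C6 forms. Two bonds form on each path, and each product holds a ring of five atoms. On both paths, C1-N8 drops to a single bond and the triple bond C4-C6 becomes a double bond. Three things are open. What do the two transition states look like? How high is each barrier? What separates the two?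

Take the geometry of the methylthio-at-oxygen route, whose reacting atoms form a ring of five atoms at the transition state. The optimised structure has 2.16 Å for C1-C6 and 2.16 Å for O5-C4 at the transition state of the methylthio-bearing carbon at oxygen path. A second measure comes in here: by bond order is meant the Wiberg bond order in the IAO basis, at B3LYP-D3(BJ)/def2-SVP. How far has each new bond come on this route? C1-C6 has made 36% of its change in bond order at the transition state of the methylthio-bearing carbon at oxygen path, and O5-C4 has made 29% of its change in bond order.

The same two questions go to the methylthio-at-carbon route, again with a ring of five reacting atoms. Its optimised structure has 2.27 Å for C1-C4 and 2.03 Å for O5-C6 at the transition state of the methylthio-bearing carbon at carbon path. In bond order, C1-C4 has made 31% of its change in bond order, and O5-C6 has made 32% of its change in bond order.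

Energies come in at this point, and their convention has to be plain: energies are given in electronic energy at ωB97M-V/def2-TZVP//B3LYP-D3(BJ)/def2-SVP in the gas phase and a barrier is counted from the separated molecules, unless something else is named. How high are the two barriers, and how far apart? In the calculation, going from the methylthio-bearing carbon at carbon path to the methylthio-bearing carbon at oxygen path raises the barrier in electronic energy above the separated molecules at ωB97M-V/def2-TZVP//B3LYP-D3(BJ)/def2-SVP in the gas phase by 3.2 kcal/mol, from 12.9 kcal/mol to 16.1 kcal/mol. With both heights in hand, the comparison can be stated: the methylthio-bearing carbon at carbon path is favoured over the methylthio-bearing carbon at oxygen path, of the paths computed.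

What sets the two transition states apart, and what do they share? Where does each stand along its own path? Here the transition state is early in both paths. Are the two new bonds of the methylthio-at-carbon route out of balance? The calculation answers that at the transition state of the methylthio-bearing carbon at carbon path, O5-C6 and C1-C4 are about equally far along.

And the products, once formed? The reaction energy in electronic energy between the separate, relaxed molecules of the two sides at ωB97M-V/def2-TZVP//B3LYP-D3(BJ)/def2-SVP in the gas phase on the methylthio-bearing carbon at oxygen path, -47.8 kcal/mol, is higher than that on the methylthio-bearing carbon at carbon path, -50.0 kcal/mol.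

One check remains for a sceptic: the two barriers from the method that produced the geometries. There, the barrier in electronic energy above the separated molecules at B3LYP-D3(BJ)/def2-SVP in the gas phase on the methylthio-bearing carbon at oxygen path, 10.7 kcal/mol, is higher than that on the methylthio-bearing carbon at carbon path, 8.5 kcal/mol.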